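Which bonds have to be made and broken in `CCC(=O)/[CH:8]=[CH:9]/[CH2:2][S@:6](C)=[O:1]>>CCC(=O)[C@@H:8]([CH:9]=[CH2:2])[O:1][S:6]C`? As drawn, from left to right, this step is a [2,3]-sigmatropic rearrangement of an allylic sulfoxide or selenoxide (the Mislow-Evans type). You make one bond, C8-O1, and you break one, C2-S6. What do you start from? An open chain. Read it from the left: an ethyl group, a ketone carbonyl, then the alkene carbons C8 and C9, with C8 attached directly to the carbonyl carbon. C9 carries the methylene carbon C2, and C2 is bonded to the sulfur S6. What does S6 bear? A methyl group and the oxygen O1, which is drawn double-bonded to it, and S6 is a stereocentre as drawn. Which atoms take part in the change? Five of them: C8, C9, C2, S6 and O1. The ethyl ketone and the methyl group on S6 stand outside the list of changing bonds. At the saddle point these reacting atoms form a ring of five atoms, in the sequence C8, C9, C2, S6, O1. What happens to the remaining bonds among them? C9-C2 rises to a double bond, C8-C9 drops to a single bond, and S6-O1 drops to a single bond. Now look at what is new in the product, `[CH2:2]=[CH:9][C@@H:8]([O:1][S:6]C)C(=O)CC`. C8 now bears O1, a hydrogen, the carbonyl carbon and C9, and it is a stereocentre as drawn. C2 is now the terminal methylene of a vinyl group on C8, and S6 is now held to the chain through O1 alone, as a sulfenate ester. Gas phase, electronic energies, barriers from the reactant at its lowest located minimum; the geometries come from B3LYP-D3(BJ)/def2-SVP. Between M06-2X/def2-TZVP and ωB97M-V/def2-TZVP this step's barrier moves by +0.6 kcal/mol: from 27.1 kcal/mol to 27.7 kcal/mol. Eight of ten of the 114 steps of its class computed alike show a move between -0.2 kcal/mol and +1.0 kcal/mol, with a median of +0.5 kcal/mol: this step lies inside that span. A small median move, +0.5 kcal/mol: what counts on a next step of this class computed alike is the allowance, 0.7 kcal/mol around the barrier at M06-2X/def2-TZVP with the median added: it held in eight of ten or more of these steps. For this step too the sum came within the allowance: 27.6 kcal/mol, 0.1 kcal/mol from its barrier at ωB97M-V/def2-TZVP; with nothing added the two barriers lie 0.6 kcal/mol apart; this step is one of the 114 steps counted.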